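`Cc1[o+][c-:10][n:6]([CH:4]=O)c1O>>Cc1o[c:10]([CH:4]=O)[n:6]c1O` is the first reaction, `CC(CO[CH3:1])=[N+:3]=[CH-:11]>>CC1=[N:3][CH2:11][CH2:1]OC1` the second reaction. Of the formyl shift from nitrogen to carbon on a five-membered ring and the ring closure of an open chain in which a hydrogen passes from carbon to carbon, which has the higher barrier in electronic energy, which in free energy, and what becomes of the gap between them on the way?

Notes to self: structures before anything else.

The first reaction starts from `Cc1[o+][c-:10][n:6]([CH:4]=O)c1O`. The molecule is a five-membered ring with one oxygen, one nitrogen and three carbons in it. Going round: a carbon with a methyl group, the ring oxygen, C10, N6, and a carbon with a hydroxyl group that joins back to the methyl-bearing carbon. The ring oxygen is drawn with a plus charge and C10 with a minus charge. C10 carries no substituent and no hydrogen. N6 carries the formyl group, attached through its carbon C4, and C4 also holds one hydrogen and the double bond to the aldehyde oxygen. C10 sits between the ring oxygen and N6. C4 and C10 are both bonded to N6 at the start. C4-N6 breaks and C10-C4 forms. The formyl group moves over by one atom, from the nitrogen to the adjacent ring carbon. The product is `Cc1o[c:10]([CH:4]=O)[n:6]c1O`. Ring, methyl group and hydroxyl group are where they were, the formyl group now stands on C10, N6 keeps its two ring neighbours and nothing else, and both formal charges are gone. New at the end is a carbon-carbon bond between the ring and the aldehyde carbon. Hydrogen count of the reactant: three bonds in the methyl group, one in the formyl group, one in the hydroxyl group, five altogether, and each joins the same two atoms on both sides of the arrow.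

The second reaction starts from `CC(CO[CH3:1])=[N+:3]=[CH-:11]`, an open chain. Its central carbon carries a methyl group, a methylene group and a double bond to N3. N3 is drawn with a plus charge and has another double bond, to C11, the chain end, which holds one hydrogen and a minus charge. The methylene group leads to an ether oxygen, and the oxygen to the methyl group C1, one of whose hydrogens is H1. C1-H1 breaks, C11-H1 forms and C1-C11 forms. C11 takes up both the hydrogen and the carbon that held it. C11-N3 drops to a single bond. The product is `CC1=[N:3][CH2:11][CH2:1]OC1`. It is a six-membered ring with one nitrogen and one oxygen. Going round: the methyl-bearing carbon, N3, C11, C1, the ether oxygen, the old methylene group. The double bond from the methyl-bearing carbon to N3 is still drawn, the formal charges are gone, and C11 and C1 are now both methylene groups. Hydrogen count of the reactant: three bonds in the methyl group on the central carbon, two in the methylene group, three on C1, one on C11, nine altogether.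

Alike, read off the drawings: in each reactant a carbon drawn with a minus charge stands next to a heteroatom drawn with a plus charge, that carbon receives a new carbon-carbon bond, and the product is drawn free of formal charges. Unlike: the ring of the formyl shift is there at both ends, whereas the chain has to make its ring. The formyl carbon gives up a bond to nitrogen, the methoxy carbon gives up a bond to hydrogen. One bond forms in the shift, two form in the closure. The heteroatoms, the substituents and the ring sizes differ as well.

Set side by side, in the second reaction a hydrogen is among the atoms whose bonds form or break, in the first reaction none is; both start from one molecule and end as one.

All barriers here stand at ωB97M-V/def2-TZVP on geometries from B3LYP-D3(BJ)/def2-SVP in the gas phase; each barrier is counted from the minimum at the reactant end of the path. Temperature 298.15 K; zero-point and thermal terms from a frequency calculation at B3LYP-D3(BJ)/def2-SVP. For the first reaction, in kcal/mol: 35.9 in electronic energy, 34.2 with zero-point energy, 34.3 as an enthalpy, 34.0 as a free energy (harmonic, 1 atm), 34.0 as a free energy (low modes after Grimme, 1 M). From electronic energy to free energy, the second reaction's barrier in kcal/mol reads 31.4 (electronic energy), 29.4 (zero-point energy added), 28.6 (enthalpy), 30.9 (free energy, harmonic, 1 atm), 30.6 (free energy, low modes after Grimme, 1 M). A move of the standard state from 1 atm to 1 M changes neither free-energy barrier: one species goes in and one saddle point comes out in each reaction. The low modes' treatment after Grimme moves the first reaction's barrier by about +0.1 and the second's by about -0.3 kcal/mol in the last step, apart from the standard state.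

For the formyl shift from N6 to C10, -1.7 kcal/mol is the first reaction's zero-point step; the 5,257 reactions from one molecule with no hydrogen among the atoms whose bonds form or break have a median of -1.9, with the first tenth at -3.3 and the last at -0.8 kcal/mol: it lies between the two tenths. Where H1 travels from C1 to C11 and the chain becomes a ring, -2.0 kcal/mol is the second reaction's zero-point step; the 830 reactions from one molecule, where a hydrogen goes from carbon to carbon, have a median of -3.7, with the first tenth at -5.2 and the last at -2.7 kcal/mol: it lies above the last. With the two rearrangements next to each other, zero-point energy shifts the first reaction's barrier by -1.7 and the second's by -2.0 kcal/mol: the two steps are about the same. Going by the bonds to hydrogen counted above, above 2,500 cm-1 the first reaction has five modes in the reactant and five at the saddle point, the second nine and eight; in both the first count equals the number of bonds to hydrogen atoms. The bond C1-H1 breaks in the ring closure, and of the two zero-point steps the modes above 2,500 cm-1 give +0.5 in the first reaction and -4.1 kcal/mol in the second, 4.6 kcal/mol apart, the lower in the second reaction; all other modes together give -2.2 in the first and +2.1 kcal/mol in the second. Beyond the present two molecules, in 79 of 100 pairs of this kind the zero-point step is the lower where a hydrogen is among the atoms whose bonds form or break; in this pair the two steps are about the same. Back to the opening question on the formyl shift and the ring closure: in electronic energy the first reaction's barrier is the higher by 4.5 kcal/mol, in free energy (low modes after Grimme, 1 M) by 3.4 kcal/mol: the gap has shrunk by 1.1 kcal/mol.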